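Which bonds have to be made and broken in `[CH:4]#[CH:6].c1ccc2c(c1)O[B:2]([Br:5])O2>>c1ccc2c(c1)O[B:2](/[CH:4]=[CH:6]\[Br:5])O2`? C4-B2 and C6-Br5 are the two bonds that form, and B2-Br5 is the one that breaks. As drawn, from left to right, this step is a haloboration of an alkyne, boron and the halogen adding to one side over four centres.

What are the two molecules that meet? One is ethyne: C4 and C6 are joined by a triple bond, and each carbon carries one hydrogen. The other is a boron bromide. Its B2 is bonded to three atoms, Br5 and two oxygens, and those two oxygens are bonded to neighbouring carbons of a benzene ring. Boron, both oxygens and those two carbons make up a five-membered ring fused to the benzene ring.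

What does each reacting atom bear in the product? B2 is bonded to C4 where it held Br5, and C6 now bears Br5. C4-C6, a triple bond in the alkyne, is a double bond here, with boron and bromine on the same side of it.

Barriers from the separated molecules, in electronic energy, in the gas phase, on geometries optimised at B3LYP-D3(BJ)/def2-SVP. This step's barrier reads 31.7 kcal/mol at M06-2X/def2-TZVP and 29.9 kcal/mol at ωB97M-V/def2-TZVP, a move by -1.8 kcal/mol. Over 53 steps of the class, computed alike, that change has a median of -2.4 kcal/mol; its middle eight tenths run from -3.1 kcal/mol to -1.9 kcal/mol: this step lies over the upper end of that span. For a next step computed alike expect the barrier at ωB97M-V/def2-TZVP within 0.7 kcal/mol of its barrier at M06-2X/def2-TZVP plus the class's median: of the steps counted, eight of ten or more bear that out. With nothing added this step's barriers at M06-2X/def2-TZVP and at ωB97M-V/def2-TZVP lie 1.8 kcal/mol apart; the sum with the median, 29.3 kcal/mol, is 0.6 kcal/mol off, within the allowance; that allowance is the span's longer side from the median: a step can lie beyond the end nearer the median and within the allowance. This step is itself among the 53 steps counted.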